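`CO/[CH:4]=[CH:6]\[CH:2]=[CH2:8].N#C[C:7]#[C:9]C#N`

Let us begin with what is on the board. A methoxy group sits on C4, at one end of the four-carbon chain C4, C6, C2, C8, and the other end, C8, is a plain methylene end. Facing this chain is a triple bond between C7 and C9, with a cyano group on each of those two carbons. We write the step as `CO/[CH:4]=[CH:6]\[CH:2]=[CH2:8].N#C[C:7]#[C:9]C#N>>CO[C@H:4]1[CH:6]=[CH:2][CH2:8][C:7](C#N)=[C:9]1C#N`. As drawn, from left to right, this step is a Diels-Alder reaction with an alkyne as the dienophile. C8-C7 and C4-C9 form, and a ring of six atoms closes. C8-C2 and C6-C4 drop to single bonds and C7-C9 drops from a triple to a double bond, while C2-C6 rises to a double bond.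

What might we make of this from the drawing alone? One would expect the methoxy group to push electron density into the chain. The forecaster reasoned that the two cyano groups would pull density from the triple bond. That pairing should lower the barrier. The linear alkyne should also be easy to approach. Against this the forecaster expected a cost from the bent form of the diene, with the methoxy group turned inward. For the overall change, one would expect two pi bonds to be traded for two sigma bonds, and the new double bond should stay conjugated with both cyano groups. The forecaster reasoned too that the inward methoxy group would be relieved once C4 became tetrahedral.

Now we need a convention: unless something else is named, an energy here is an electronic energy at ωB97M-V/def2-TZVP on geometries from B3LYP-D3(BJ)/def2-SVP in the gas phase and a barrier is counted from the separated molecules. The calculation places the saddle point at a barrier of 14.5 kcal/mol above the separated molecules, in electronic energy at ωB97M-V/def2-TZVP//B3LYP-D3(BJ)/def2-SVP in the gas phase. The blind forecast of 15.0 kcal/mol for the barrier in electronic energy above the separated molecules at ωB97M-V/def2-TZVP//B3LYP-D3(BJ)/def2-SVP in the gas phase turned out 0.5 kcal/mol too high, which counts as a hit.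

Let us walk through the kinds of energy, one at a time. With zero-point energy in, we write a barrier of 15.9 kcal/mol above the separated molecules, in electronic energy with zero-point energy at ωB97M-V/def2-TZVP//B3LYP-D3(BJ)/def2-SVP in the gas phase. Enthalpy comes next, as a barrier of 15.0 kcal/mol above the separated molecules, in enthalpy at ωB97M-V/def2-TZVP//B3LYP-D3(BJ)/def2-SVP in the gas phase. Harmonic free energy brings us to a barrier of 27.8 kcal/mol above the separated molecules, in free energy (harmonic, 1 atm) at ωB97M-V/def2-TZVP//B3LYP-D3(BJ)/def2-SVP in the gas phase. Treating the low modes after Grimme, we arrive at a barrier of 27.8 kcal/mol above the separated molecules, in free energy (low modes after Grimme, 1 atm) at ωB97M-V/def2-TZVP//B3LYP-D3(BJ)/def2-SVP in the gas phase. The standard state of a free energy is the reference concentration at which every species is taken to stand, and for a dissolved species that is a fixed molarity. On that footing we reach a barrier of 25.9 kcal/mol above the separated molecules, in free energy (low modes after Grimme, 1 M) at ωB97M-V/def2-TZVP//B3LYP-D3(BJ)/def2-SVP in the gas phase.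

From where do we count? The two partners also form a complex, and that minimum is a starting point of its own. From there the calculation has a barrier of 19.1 kcal/mol above the complex of the two partners, in electronic energy at ωB97M-V/def2-TZVP//B3LYP-D3(BJ)/def2-SVP in the gas phase. In free energy, the same start carries a barrier of 21.1 kcal/mol above the complex of the two partners, in free energy (low modes after Grimme, 1 M) at ωB97M-V/def2-TZVP//B3LYP-D3(BJ)/def2-SVP in the gas phase. Counted from the complex of the two partners the barrier in electronic energy at B3LYP-D3(BJ)/def2-SVP in the gas phase is 6.2 kcal/mol higher than counted from the separated molecules. The depth of the complex is no sharp number here: in a double-zeta basis close partners borrow each other's basis functions, and that lowers both the complex and the transition state by a few kcal/mol against the separated molecules.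

Where does the step lead? We begin with a reaction energy of -54.5 kcal/mol between the minima at the two ends of the path, in electronic energy at B3LYP-D3(BJ)/def2-SVP in the gas phase. We then have a reaction energy of -61.6 kcal/mol between the minima at the two ends of the path, in electronic energy at ωB97M-V/def2-TZVP//B3LYP-D3(BJ)/def2-SVP in the gas phase. We also write a reaction energy of -66.2 kcal/mol between the separate, relaxed molecules of the two sides, in electronic energy at ωB97M-V/def2-TZVP//B3LYP-D3(BJ)/def2-SVP in the gas phase. The blind forecast of -52.0 kcal/mol for the reaction energy in electronic energy between the separate, relaxed molecules of the two sides at ωB97M-V/def2-TZVP//B3LYP-D3(BJ)/def2-SVP in the gas phase turned out 14.2 kcal/mol too high.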